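`NC(=O)[CH2:7]/[CH:10]=[CH:5]\[CH:2]=[CH:8]/[CH:4]=[CH2:11]>>NC(=O)/[CH:7]=[CH:10]/[CH:5]=[CH:2]\[CH:8]=[CH:4]/[CH3:11]`

`O=[N+]([O-])c1ccc([CH2:7]/[CH:10]=[CH:5]\[CH:2]=[CH:8]/[CH:4]=[CH2:11])cc1>>O=[N+]([O-])c1ccc(/[CH:7]=[CH:10]/[CH:5]=[CH:2]\[CH:8]=[CH:4]/[CH3:11])cc1`

The two reactions drawn here belong to one class: read from left to right, each is a [1,7]-sigmatropic hydrogen shift.

The carbamoyl member and the 4-nitrophenyl member share one open chain of seven carbons, running through C7, C10, C5, C2, C8, C4 and C11. In each reactant C7 is a saturated carbon carrying two hydrogens, H7 among them, and the chain holds three double bonds, C10-C5, C2-C8 and C4-C11, with C11 as its methylene end. In both reactions H7-C7 breaks and H7-C11 forms, which carries H7 from one end of the chain to the other. Along the chain, C10-C5, C2-C8 and C4-C11 each drop to a single bond, and C7-C10, C5-C2 and C8-C4 each rise to a double bond. The one change between the members is the group on C7. In the carbamoyl member it is a carbamoyl group, whose carbonyl carbon is bonded to C7 and bears the oxygen and an amino nitrogen. In the 4-nitrophenyl member it is a benzene ring bonded to C7 through one ring carbon, with a nitro group on the ring carbon opposite. Either group sits directly on a reacting atom, the one at which H7-C7 breaks. No bond within either group changes as drawn. Each product is an open-chain triene: C11 ends the chain as a methyl group holding the former H7, and the group stands on the doubly bonded C7, in conjugation with the triene.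

For either member a barrier is the height above the reactant at its lowest located minimum; every barrier below is an electronic energy at B3LYP-D3(BJ)/def2-SVP; two barriers that lie 1.0 kcal/mol or less apart count as too close to call; one set of geometries, from the gas phase, serves both media.

In the gas phase the barrier is 18.9 kcal/mol for the carbamoyl member and 17.8 kcal/mol for the 4-nitrophenyl member; the 4-nitrophenyl member's is the lower by 1.1 kcal/mol.

In a conductor-like polarizable continuum model of toluene, the carbamoyl member has a barrier of 18.9 kcal/mol and the 4-nitrophenyl member one of 18.1 kcal/mol: the two lie 0.8 kcal/mol apart, too close to call.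

Between the gas phase and the conductor-like model of toluene the two barriers move by 0.0 kcal/mol (the carbamoyl member) and +0.3 kcal/mol (the 4-nitrophenyl member); taken as the 4-nitrophenyl member's barrier less the carbamoyl member's, the gap is -1.1 kcal/mol in the gas phase and -0.8 kcal/mol in the conductor-like model of toluene, a move of 0.3 kcal/mol.

Over 164 counted pairs, made of 66 reactions of this class, a barrier's move has a median size of 0.3 kcal/mol, a gap's move one of 0.1 kcal/mol, and eight of ten gaps move by no more than 0.3 kcal/mol; the order that is called in the gas phase, in 102 pairs, stands in the conductor-like model of toluene in 98, is turned round in none and is too close to call in 4; this pair is one of those counted.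

When a further pair of the class is taken up, the gap in the gas phase carries over to the conductor-like model of toluene as it is, within 0.3 kcal/mol in eight cases of ten; a single barrier is another matter: its median move, 0.3 kcal/mol, is at least twice the gap's, 0.1 kcal/mol; how true the continuum model is lies outside these numbers.

For this pair the gap's move is 0.3 kcal/mol: within the 0.3 kcal/mol of eight in ten; and the order that is called in the gas phase cannot be called in the conductor-like model of toluene.

How often such an estimate holds was counted on some computed cases of the class; for further cases it may hold less often.

Outside that comparison, on the same geometries, the more reliable ωB97M-V/def2-TZVP gives gas-phase barriers of 25.7 kcal/mol for the carbamoyl member and 24.9 kcal/mol for the 4-nitrophenyl member.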